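`CC[C@@H:7]1[C:1](=O)[C:9](OC)=[C:3]1OC`

C1-C7 has to be broken. Nothing has to be joined that is not already joined: the remaining changes are shifts of bond order among the same four carbon atoms. The whole reaction, with labels on the reacting atoms, is `CC[C@@H:7]1[C:1](=O)[C:9](OC)=[C:3]1OC>>CC/[CH:7]=[C:3](\OC)[C:9](OC)=[C:1]=O`. The reactant `CC[C@@H]1C(=O)C(OC)=C1OC`, labelled `CC[C@@H:7]1[C:1](=O)[C:9](OC)=[C:3]1OC`, is a four-membered carbocycle, and its ring runs through C7, C1, C9 and C3. C1 is the ketone carbon of the ring and carries the carbonyl oxygen. C9 and C3 are the two ends of the ring double bond, and each of them bears a methoxy group. C7 is the saturated ring carbon: it bears one hydrogen and an ethyl group, it is joined to both C1 and C3, and it is the stereogenic centre of the reactant.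

The ring opens between the ketone carbon and the saturated carbon. In one step, C1-C7 breaks, C1-C9 rises to a double bond, C3-C7 rises to a double bond, and C9-C3 drops to a single bond. The product `CC/C=C(\OC)C(=C=O)OC`, labelled `CC/[CH:7]=[C:3](\OC)[C:9](OC)=[C:1]=O`, is acyclic, and the four former ring carbons now stand in an open chain in the sequence C7, C3, C9, C1. C1 is the central carbon of a ketene unit, doubly bonded both to its oxygen and to C9. C9 keeps its methoxy group and is the substituted end of that ketene unit. C3 keeps the other methoxy group and now belongs to the alkene. C7, the far end of the alkene, keeps its hydrogen and its ethyl group and is a stereogenic centre no longer. As drawn, the ethyl group and the methoxy group on C3 stand on the same side of the alkene. No group moves from one atom to another.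

For this reaction's class there is a card, counted over 35 reactions that we computed ourselves; as drawn, each is an electrocyclic ring opening of a cyclobutenone to a vinylketene, and each has a path that joins its two ends; all of them are computed here along the path that forms the new stereogenic double bond in the (Z) form, start from a cyclobutenone with a group at position 4, and have an alkyl group as their varied group. At ωB97M-V/def2-TZVP//B3LYP-D3(BJ)/def2-SVP in the gas phase, all energies are electronic; a barrier counts from the minimum at the reactant end of the path. Eight of ten barriers of the card lie between 25.5 kcal/mol and 37.3 kcal/mol; the median is 31.8 kcal/mol. As an estimate for a member left out, the median of the others has a mean absolute error of 3.9 kcal/mol; for 34% of the members it lies within two kcal/mol. Made without this reaction, the estimate is 32.0 kcal/mol. Computed for this reaction itself, the barrier is 31.1 kcal/mol. Against the card's middle eight tenths this barrier lies inside the span. At 0.9 kcal/mol too high, the estimate's miss is smaller than the card's mean error of 3.9 kcal/mol. At the saddle point, for C1-C7 eight of ten of the card's reactions have 2.10 Å to 2.17 Å, the card estimates 2.12 Å, and the calculation gives 2.24 Å. As judged by how far its bonds have changed, the saddle point is late.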